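Student: When someone quotes the barrier for this azide adding to vinyl acetate, which number do they mean?

Tutor: Start from the drawing, `N#CC[N:9]=[N+:5]=[N-:8].CC(=O)O[CH:4]=[CH2:2]>>CC(=O)O[C@H:4]1[N:9](CC#N)[N:5]=[N:8][CH2:2]1`. In the azide `N#CC[N:9]=[N+:5]=[N-:8]`, N9 carries a methylene group with a cyano group at its other end, N5 is the central nitrogen with the formal positive charge, and N8 is the terminal nitrogen with the formal negative charge. In the alkene `CC(=O)O[CH:4]=[CH2:2]`, C4 bears the oxygen of the acetoxy group and C2 is an unsubstituted methylene end. N9-C4 forms and N8-C2 forms, and the reacting atoms make a ring of five at the transition state. C4-C2 and N9-N5 each drop to a single bond. The product is `CC(=O)O[C@@H]1CN=NN1CC#N`.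

Seeing only these structures, the forecaster reasoned that additions of azides to alkenes should be slow. It thought the cyano group should help only weakly, since a methylene group insulates it from the azide. The forecaster judged the enol ester to be a weakly activated partner, so it expected a barrier typical of thermal azide additions to simple alkenes. For the reaction energy the forecaster argued that two pi bonds would be traded for two sigma bonds, and that the release should stay below that of additions giving triazoles.

Before any energy, the convention: the level is ωB97M-V/def2-TZVP//B3LYP-D3(BJ)/def2-SVP in the gas phase and the energies are given in electronic energy, unless something else is named; a barrier is counted from the separated molecules. For this saddle point the calculation gives a barrier of 14.3 kcal/mol in electronic energy above the separated molecules at ωB97M-V/def2-TZVP//B3LYP-D3(BJ)/def2-SVP in the gas phase. The blind forecast of 20.0 kcal/mol for the barrier in electronic energy above the separated molecules at ωB97M-V/def2-TZVP//B3LYP-D3(BJ)/def2-SVP in the gas phase was 5.7 kcal/mol too high. On the product side stands a -39.1 kcal/mol reaction energy in electronic energy between the separate, relaxed molecules of the two sides at ωB97M-V/def2-TZVP//B3LYP-D3(BJ)/def2-SVP in the gas phase. As for that energy, the blind forecast of -30.0 kcal/mol for the reaction energy in electronic energy between the separate, relaxed molecules of the two sides at ωB97M-V/def2-TZVP//B3LYP-D3(BJ)/def2-SVP in the gas phase was 9.1 kcal/mol too high.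

Now your question proper. The same saddle point carries several values: with the saddle point and the minima on both sides kept as optimised at B3LYP-D3(BJ)/def2-SVP, the barrier in electronic energy above the separated molecules in the gas phase comes to 7.3 kcal/mol at B3LYP-D3(BJ)/def2-SVP, 5.7 kcal/mol at B3LYP-D3(BJ)/6-31G(d), 11.4 kcal/mol at PBE0-D3(BJ)/def2-TZVP, 13.4 kcal/mol at ωB97X-D/6-311+G(d,p) and 14.3 kcal/mol at ωB97M-V/def2-TZVP. The same values can be told as shifts. To begin, going from B3LYP-D3(BJ)/def2-SVP to B3LYP-D3(BJ)/6-31G(d)//B3LYP-D3(BJ)/def2-SVP, in electronic energy in the gas phase, lowers the barrier, counted from the separated molecules, by 1.6 kcal/mol. Next, going from B3LYP-D3(BJ)/def2-SVP to PBE0-D3(BJ)/def2-TZVP//B3LYP-D3(BJ)/def2-SVP, in electronic energy in the gas phase, raises the barrier, counted from the separated molecules, by 4.1 kcal/mol. Finally, going from B3LYP-D3(BJ)/def2-SVP to ωB97X-D/6-311+G(d,p)//B3LYP-D3(BJ)/def2-SVP, in electronic energy in the gas phase, raises the barrier, counted from the separated molecules, by 6.2 kcal/mol.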